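`Cl[C:1]#[N+:7][O-:6].c1coc([CH:3]=[O:5])n1>>Cl[C:1]1=[N:7][O:6][C@H:3](c2ncco2)[O:5]1`

`[CH:1]#[N+:7][O-:6].c1coc([CH:3]=[O:5])n1>>c1coc([C@H:3]2[O:6][N:7]=[CH:1][O:5]2)n1`

Each of the two reactions drawn here, read from left to right, is a 1,3-dipolar cycloaddition of a nitrile oxide to a carbonyl group.

The one change between the two structures is the group on C1: a chlorine atom in the chloro member, a hydrogen atom in the hydrogen member. C1 is the carbon end of the nitrile oxide, triply bonded to N7, which carries a formal positive charge and bears O6, which carries a formal negative charge. The partner is the same aldehyde in both members, `[O:5]=[CH:3]c1ncco1`: its carbonyl group, C3 doubly bonded to O5, stands on the ring carbon that lies between the nitrogen and the oxygen of an oxazole ring. In both members two bonds form, C1-O5 and O6-C3, so the carbon end of the nitrile oxide takes the carbonyl oxygen and its oxygen end takes the carbonyl carbon. No bond breaks as drawn; O5-C3 drops to a single bond, and C1-N7 is drawn triple in the reactant and double in the product. The changed group thus sits directly on an atom that gains a bond. Each product is a neutral five-membered ring of C1, N7, O6, C3 and O5, with the varied group on C1 and the oxazole ring on C3.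

The kind of energy and the medium stay the same throughout: electronic energy, in the gas phase; each structure is the one optimised at B3LYP-D3(BJ)/def2-SVP, whatever the level of its energy; two barriers that lie 1.0 kcal/mol or less apart count as too close to call; both members' barriers are counted from the separated molecules. At B3LYP-D3(BJ)/def2-SVP the barrier is 6.6 kcal/mol for the chloro member and 12.4 kcal/mol for the hydrogen member, a gap of 5.8 kcal/mol with the chloro member as the lower. The chloro member comes to a barrier of 8.9 kcal/mol at B3LYP-D3(BJ)/def2-TZVP, the hydrogen member to one of 14.6 kcal/mol; the gap is 5.7 kcal/mol, and the lower barrier is the chloro member's. Between B3LYP-D3(BJ)/def2-SVP and B3LYP-D3(BJ)/def2-TZVP the two barriers move by +2.3 kcal/mol (the chloro member) and +2.2 kcal/mol (the hydrogen member); the gap between the two, counted as the hydrogen member's barrier less the chloro member's, changes from +5.8 kcal/mol to +5.7 kcal/mol, by 0.1 kcal/mol. Across 38 counted pairs of 39 reactions in this class, a barrier's move has a median size of 2.5 kcal/mol, a gap's move one of 0.3 kcal/mol, and eight of ten gaps move by no more than 0.7 kcal/mol; where the gap is called at B3LYP-D3(BJ)/def2-SVP, in 33 pairs, the order holds at B3LYP-D3(BJ)/def2-TZVP in 29, turns in none and is too close to call in 4; this pair is among those counted. Should a further pair of this class come up, the gap at B3LYP-D3(BJ)/def2-TZVP is estimated as the gap at B3LYP-D3(BJ)/def2-SVP, plus or minus 0.7 kcal/mol in eight cases of ten; the barriers themselves move at least twice as far: 2.5 kcal/mol in the median against 0.3 kcal/mol; these numbers are on the change of level alone, not on how true either level is. Worked on this pair: a move of 0.1 kcal/mol, within the allowance of 0.7 kcal/mol; and the order stands: the lower barrier is the chloro member's at B3LYP-D3(BJ)/def2-SVP and at B3LYP-D3(BJ)/def2-TZVP.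

How often such an estimate holds was counted on some computed cases of the class; for further cases it may hold less often.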